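In `Cl[C:9]#[N+:5][O-:4].C[C:1](C)=[N:6]C(F)(F)F>>C[C:1]1(C)[O:4][N:5]=[C:9](Cl)[N:6]1C(F)(F)F`, the bonds C9-N6 and O4-C1 form, and no bond breaks outright. As drawn, from left to right, this step is a 1,3-dipolar cycloaddition of a nitrile oxide to an imine.

What does the nitrile oxide bring to the step? It is a chain of three atoms, C9, N5 and O4. C9 carries a chlorine atom as its one substituent and is joined to N5 by a triple bond. N5 bears a formal positive charge. O4 bears a formal negative charge and is singly bonded to N5.

What does the imine bring? Its reacting atoms are C1 and N6, joined by a double bond. C1 carries two methyl groups, and N6 carries a trifluoromethyl group. Neither of these two atoms bears a hydrogen.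

Which atom meets which? The carbon end of the chain, C9, meets the nitrogen of the imine, N6. The oxygen end of the chain, O4, meets the carbon of the imine, C1.

What becomes of the bonds already present? C9-N5 is a triple bond in the nitrile oxide and a double bond in the product. N6-C1 drops to a single bond. O4-N5 is drawn as a single bond on both sides of the arrow. The formal charges on N5 and O4 are gone from the product.

What is new in the product? It holds a five-membered ring of O4, N5, C9, N6 and C1. C1 now bears O4 beside its two methyl groups, and C9 bears N6 beside its chlorine atom.

Electronic energies in the gas phase, barriers from the separated molecules; both levels on geometries from B3LYP-D3(BJ)/def2-SVP. 3.3 kcal/mol at B3LYP-D3(BJ)/def2-SVP, 7.0 kcal/mol at B3LYP-D3(BJ)/def2-TZVP: this step's barrier moves by +3.7 kcal/mol between the two. The 66 steps of its class computed alike show +3.1 kcal/mol in the median for that change, eight of ten between +2.1 kcal/mol and +4.2 kcal/mol: this step lies inside that span. In eight of ten or more of these steps the class's median, added to the barrier at B3LYP-D3(BJ)/def2-SVP, gave the barrier at B3LYP-D3(BJ)/def2-TZVP to within 1.1 kcal/mol: on a next step of the class computed alike allow for that much. This step's own sum, 6.4 kcal/mol, misses its barrier at B3LYP-D3(BJ)/def2-TZVP by 0.6 kcal/mol: within the allowance; without the median added the miss is 3.7 kcal/mol; this step is itself among the 66 steps counted.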